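Student: How high is the barrier when this ring gives up carbon dioxide, and how far can I trust that number for the next step of this kind?

Tutor: Let us begin with the drawing: `C[Si](C)(C)C/C=[C:3]1/[CH2:4][C:5](=O)[O:2]1>>C[Si](C)(C)CC=[C:3]=[CH2:4].O=[C:5]=[O:2]`. The step drawn here, read from left to right, is a loss of carbon dioxide from a 4-alkylidene beta-lactone to an allene.

The reactant has a four-membered ring made of O2, C3, C4 and C5. C3 carries a double bond out of the ring, and the other carbon of that double bond bears a hydrogen and a trimethylsilylmethyl group. C4 is a ring methylene between C3 and C5. C5 is the carbonyl carbon, bonded to its carbonyl oxygen and to O2. Two bonds break: C4-C5 and O2-C3. C4-C3 rises to a double bond, and C3 now bears two double bonds, as the centre of an allene with C4 as its methylene end. C5-O2 rises to a double bond, and C5 now bears two doubly bonded oxygens in carbon dioxide.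

Geometries from B3LYP-D3(BJ)/def2-SVP; on them electronic energies in the gas phase, barriers from the reactant at its lowest located minimum. At B3LYP/def2-SVP this step's barrier is 44.7 kcal/mol, at B3LYP-D3(BJ)/def2-SVP 43.4 kcal/mol: a move by -1.3 kcal/mol. Eight of ten of the 60 steps of its class computed alike show a move between -1.4 kcal/mol and -0.4 kcal/mol, with a median of -0.8 kcal/mol: this step lies inside that span. For a next step computed alike expect the barrier at B3LYP-D3(BJ)/def2-SVP within 0.6 kcal/mol of its barrier at B3LYP/def2-SVP plus the class's median: the sum lay that near in eight of ten or more of the steps counted. This step's own barriers, 44.7 kcal/mol at B3LYP/def2-SVP and 43.4 kcal/mol at B3LYP-D3(BJ)/def2-SVP, differ by 1.3 kcal/mol; with the median added the sum reads 43.9 kcal/mol and misses by 0.5 kcal/mol: within the allowance. This step is one of the 60 steps counted.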